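`CC(=O)c1ccc([C:3]2=[CH:2][CH2:5][CH2:9]2)cc1`

In this step C5-C9 breaks, and that is the one bond to be made or broken among the four labelled carbon atoms of `CC(=O)c1ccc([C:3]2=[CH:2][CH2:5][CH2:9]2)cc1>>CC(=O)c1ccc([C:3]([CH:2]=[CH2:5])=[CH2:9])cc1`. As drawn, from left to right, this step is an electrocyclic ring opening of a cyclobutene. The reactant, `CC(=O)c1ccc([C:3]2=[CH:2][CH2:5][CH2:9]2)cc1`, contains a four-membered carbon ring. Its one double bond joins C3 and C2, and the ring is closed through C5 and C9, in the sequence C3, C2, C5, C9 and back to C3. The product, `[CH2:5]=[CH:2][C:3](=[CH2:9])c1ccc(C(C)=O)cc1`, contains the same four carbon atoms as an open chain, in the sequence C9, C3, C2, C5, with a double bond at each end of the chain: it is a diene.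

Reading across the arrow, C5-C9 breaks, and this is the one connection between two carbon atoms that is gone from the product. C5-C2 rises to a double bond. C3-C9 also rises to a double bond. C2-C3 drops to a single bond. No pair of carbon atoms that stands unbonded in the reactant is bonded in the product. The number of double bonds among the labelled carbons goes from one to two, and the four-membered ring is gone.

The groups on these atoms are the same on both sides of the arrow. C3 carries the benzene ring and no hydrogen. C2 carries one hydrogen. C5 and C9 are methylene carbons, with two hydrogens each in the reactant and in the product, and no hydrogen changes its carbon. The two ends of the breaking bond therefore differ in their neighbours: C9 is attached to C3, the carbon with the benzene ring, and C5 is attached to C2, the carbon with the hydrogen. In the product, the benzene ring sits on an inner carbon of the diene, and C9 and C5 are its two methylene ends. The benzene ring is bonded to C3 through one of its carbons, and the para carbon of that ring carries an acetyl group. The benzene ring and its acetyl group are drawn alike in the reactant and in the product.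

A bond's progress is the share made of its change in Wiberg bond order from end to end of the path; the energies, electronic, in the gas phase, at B3LYP-D3(BJ)/def2-SVP, count from the minimum at the reactant end of the path. This step's barrier is 35.5 kcal/mol and its reaction energy -4.2 kcal/mol. The saddle point in numbers: C5-C9 2.15 Å (bond order 0.61). There the breaking bond has come 42% of its way; in its class, 210 steps computed alike, the median is 45% and eight of ten lie between 41% and 49%: this step lies at the lower edge of that span, within a point of its end. Halved at the median of their reaction energies, -9.5 kcal/mol, these steps show a median of 46% at the saddle points of the more downhill half and of 43% in the other half: 3 points apart, the more downhill half the further along, but step by step no tie bears it out (a correlation of +0.08 between reaction energy and progress): in this class the two halves do not part clearly; this step is of the less downhill half. Beside two other classes computed alike, from the most downhill on, each with its median reaction energy and the median of how far the bonds have come at its saddle points: 222 steps of the kind a diimide reduction of an alkene: -71.4 kcal/mol, 21%; 43 steps of the kind a 4 pi electrocyclic ring closure of a pentadienyl cation: -19.5 kcal/mol, 29%; this step's own class, 210 steps: -9.5 kcal/mol, 45%. In this step's class the bonds have come within 4 points of the class's median in eight of ten or more of the steps: so much to allow for on a next step of the class.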